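The substrate `CO[C@H]1C(=O)N2C(C(=O)c3ccccc3)=C(C)[C@@H](Sc3nc(=O)[c:5](=[O:9])[nH:4]n3C)S(=O)(=O)[C@H]12` carries H4 on the ring nitrogen N4, and N4 is bonded to C5 and to the ring nitrogen that bears a methyl group. C5 bears the carbonyl oxygen O9, and its other ring neighbour is a second carbonyl carbon. The methanol `C[OH:7]` holds H7 on O7, and O7 is bonded to a methyl group. On the product side stand `CO[C@H]1C(=O)N2C(C(=O)c3ccccc3)=C(C)[C@@H](Sc3nc(=O)[c:5]([OH:9])[n:4]n3C)S(=O)(=O)[C@H]12` and `C[OH:7]`: O9 carries the former H7 as a hydroxyl group, N4 carries no hydrogen, and O7 carries the former H4. In kind, the step is a proton shift from a nitrogen to the oxygen of the carbonyl group beside it, with methanol carrying the proton. The bonds that form are O9-H7 and H4-O7; those that break are N4-H4 and H7-O7. O7 gives up H7 and takes up H4, so the one oxygen takes part in both transfers.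

Where do the two hydrogens stand at the saddle point? Is H4 nearer to N4 or to O7, and is H7 nearer to O7 or to O9? The reactant has N4-H4 at 1.03 Å at the reactant end and an H7-O7 distance of 0.97 Å at the path's start. For the saddle point, H4 lies between N4 and O7, with N4-H4 at 1.35 Å at the saddle point and an H4-O7 distance of 1.16 Å at the saddle point. H7 lies between O7 and O9, with H7-O7 measuring 1.09 Å at the saddle and an O9-H7 distance of 1.39 Å at the transition state. For the two forming bonds, O9-H7 in the transition state, 1.39 Å, is longer than H4-O7, 1.16 Å. The product has O9-H7 of length 0.99 Å at the product end and an H4-O7 distance of 0.97 Å at the end of the path.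

How far have these bonds changed, and what happens around C5? Wiberg bond orders were taken from GFN2-xTB. Around H4 the calculation gives an N4-H4 bond order of 0.34 at the saddle beside an H4-O7 bond order of 0.52. Around H7 the computed structure has an H7-O7 bond order of 0.58 beside an O9-H7 bond order of 0.25. At C5 the same structure has a C5-O9 bond order of 1.46 and a C5-N4 bond order of 1.39.

How high is the step, and where does it finish? OrbMol v2 (a neural network potential) produced geometries and energies. The potential was built to copy ωB97M-V with def2-TZVPD. Every electronic energy holds a correction from a small network trained on like steps at the potential's target DFT level. Counting starts at the complex of the two partners, in gas-phase electronic energy. This step has an activation barrier of 11.6 kcal/mol. It closes with an energy change of -5.9 kcal/mol between the two end minima, with the products still together as one complex. Only one starting arrangement and conformer of the partners was followed. Zero-point energy is missing from the electronic energies, while a hydrogen moves in this step.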